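`F[C:3]1=[CH:7][CH:8]=[CH:2][C@H:6]1[SiH3:5]>>F[C@:3]1([SiH3:5])[CH:7]=[CH:8][CH:2]=[CH:6]1`

`Br[C:3]1=[CH:7][CH:8]=[CH:2][C@H:6]1[SiH3:5]>>Br[C@@:3]1([SiH3:5])[CH:6]=[CH:2][CH:8]=[CH:7]1`

Read from left to right, both reactions drawn here are of one class: each is a [1,5]-sigmatropic shift of a silyl group around a cyclopentadiene ring.

The single change between the two structures is the halogen on C3: the fluoro member carries fluorine there, the bromo member bromine. Each reactant is a cyclopentadiene, a ring of five carbon atoms with two double bonds. In both, these double bonds are C3-C7 and C8-C2, and the silyl group stands on C6, the one saturated ring carbon, which also bears a hydrogen. C6 is bonded directly to C3. The same bonds change in both reactions: Si5-C3 forms and Si5-C6 breaks. C3-C7 drops to a single bond, as does C8-C2; C6-C2 rises to a double bond, as does C7-C8. The halogen stands on the atom that gains a bond to silicon, right next to the atom that loses one. Each product is a cyclopentadiene with the halogen and the silyl group on the same carbon, C3, and a hydrogen on C6.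

For either member a barrier is the height above the reactant at its lowest located minimum; the barriers are given in electronic energy, all of them at B3LYP-D3(BJ)/def2-SVP; no lower barrier is named where the two lie within 1.0 kcal/mol; the geometries come from the gas phase for both media. In the gas phase, the fluoro member has a barrier of 19.8 kcal/mol and the bromo member one of 17.6 kcal/mol: the bromo member has the lower barrier, by 2.2 kcal/mol. The fluoro member's barrier stands at 19.8 kcal/mol and the bromo member's at 17.6 kcal/mol in a conductor-like polarizable continuum model of acetonitrile: the two lie 2.2 kcal/mol apart, and the bromo member has the lower barrier. With the change of medium the fluoro member's barrier moves by 0.0 kcal/mol and the bromo member's by 0.0 kcal/mol; the gap, the bromo member's barrier less the fluoro member's, stays at -2.2 kcal/mol: unchanged to the tenth. With 132 pairs of 107 reactions of this class counted, the median size of a barrier's move is 0.1 kcal/mol, that of a gap's move 0.2 kcal/mol; 0.5 kcal/mol or less is the move of eight gaps in ten; 98 of the pairs have a gap that is called in the gas phase: in the conductor-like model of acetonitrile the order is kept in 95 of these, turned round in none and too close to call in 3; the count takes in this pair too. For a further pair of this class, the gap in the gas phase stands for the gap in the conductor-like model of acetonitrile, give or take 0.5 kcal/mol in eight cases of ten; the barriers themselves move no further in this class: 0.1 kcal/mol in the median against 0.2 kcal/mol; how true the continuum model is lies outside these numbers. This pair's gap moves by 0.0 kcal/mol, within the allowance of 0.5 kcal/mol; the pair's order holds: the bromo member has the lower barrier in the gas phase and in the conductor-like model of acetonitrile.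

How often such an estimate holds was counted on some computed cases of the class; for further cases it may hold less often.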